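Draw the reaction out and the groups can be read straight off it: `CO[C:9]([C:8](C)=[CH2:7])=[CH2:3].FC(F)[CH:1]=[O:6]>>CO[C:9]1=[C:8](C)[CH2:7][O:6][C@@H:1](C(F)F)[CH2:3]1`. The second member is the same reaction with a chlorine in place of the methoxy group: `C[C:8](=[CH2:7])[C:9](Cl)=[CH2:3].FC(F)[CH:1]=[O:6]>>C[C:8]1=[C:9](Cl)[CH2:3][C@H:1](C(F)F)[O:6][CH2:7]1`.

The aldehyde carbon C1 carries a difluoromethyl group in both members, and its neighbour is O6. The diene has two methylene ends, C3 and C7. C3-C1 forms at one end, C7-O6 forms at the other, and a ring of six atoms closes. The inner diene carbon C8 carries a methyl group in both members and is joined to C7. The other inner carbon, C9, carries the group that was swapped. C9 takes on no new partner, but it is joined directly to C3, and C3 does take one on. The change therefore sits next to an atom that gains a bond.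

From the structures alone, the aldehyde should be strongly electrophilic. The forecaster reasoned that the difluoromethyl group pulls electron density from the carbonyl. It argued that the methoxy group would push density onto C3, the carbon that attacks C1. The forecaster thought that chlorine would withdraw electrons and leave C3 poorly nucleophilic. The forecaster expected the methoxy member to have the lower barrier and a marked gap between the two.

Unless something else is named, an energy here is an electronic energy at ωB97M-V/def2-TZVP on geometries from B3LYP-D3(BJ)/def2-SVP in the gas phase and a barrier is counted from the separated molecules. Taking the order of the two members, the blind forecast that the methoxy member would have the lower barrier holds: the barrier in electronic energy above the separated molecules at ωB97M-V/def2-TZVP//B3LYP-D3(BJ)/def2-SVP in the gas phase for the chloro member, 18.6 kcal/mol, is higher than that for the methoxy member, 15.8 kcal/mol. The blind forecast of 5.0 kcal/mol for the gap by which the methoxy member would lie below the other, both barriers taken in electronic energy above the separated molecules at ωB97M-V/def2-TZVP//B3LYP-D3(BJ)/def2-SVP in the gas phase, came out 2.2 kcal/mol too large.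

For the one swap from methoxy to chlorine, the barrier in electronic energy above the separated molecules at ωB97M-V/def2-TZVP//B3LYP-D3(BJ)/def2-SVP in the gas phase of the chloro member lies 2.8 kcal/mol above that of the methoxy member. A second pair of barriers belongs here: the barrier in electronic energy above the separated molecules at B3LYP-D3(BJ)/def2-SVP in the gas phase for the chloro member, 11.3 kcal/mol, is higher than that for the methoxy member, 9.2 kcal/mol.

Now the transition states. Charges are IAO charges and bond orders are Wiberg bond orders in the IAO basis, at B3LYP-D3(BJ)/def2-SVP. The swapped group stands beside C3, and the bond to ask about next is C3-C1, set against C7-O6 at the other end of the diene. C3-C1 is further along than C7-O6 at the transition state of the methoxy member, and at the transition state of the chloro member, C3-C1 is further along than C7-O6. The transition state is early in both members. The two members are about the same in the mean share of their change in bond order that the two forming bonds have made and the charge on C1, all at the transition state.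

How evenly do the two new bonds come in? The synchronicity at the transition state of the chloro member, 0.78, is larger than that at the transition state of the methoxy member, 0.57.

Now the atoms of the carbon-oxygen bond. At the oxygen, the charge on O6 at the transition state of the chloro member, -0.45 e, is more positive than that at the transition state of the methoxy member, -0.52 e. The methylene end has a charge of -0.16 e on C7 at the transition state of the methoxy member and a charge of -0.14 e on C7 at the transition state of the chloro member.

At the end of the step, with the ring closed, the reaction energy in electronic energy between the separate, relaxed molecules of the two sides at ωB97M-V/def2-TZVP//B3LYP-D3(BJ)/def2-SVP in the gas phase for the methoxy member, -31.3 kcal/mol, is higher than that for the chloro member, -36.1 kcal/mol.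

That leaves the diene end joined to C9. The charge on C3 at the transition state of the methoxy member, -0.35 e, is more negative than that at the transition state of the chloro member, -0.31 e.

Does the charge on C3 at the transition state go along with the barrier in this pair?

In this pair the lower barrier in electronic energy above the separated molecules at ωB97M-V/def2-TZVP//B3LYP-D3(BJ)/def2-SVP in the gas phase goes with the more negative charge on C3 at the transition state.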